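The reaction as drawn, `CN(C)C(=O)[C@:4]1(C)[CH2:5][O:9][C:1]1=O>>CN(C)C(=O)[C:4](C)=[C:1]=O.[CH2:5]=[O:9]`, places a methyl group and a dimethylamide group on C4, a carbon of the ring in the reactant. As drawn, from left to right, this step is a [2+2] cycloreversion of a beta-lactone to a ketene and a carbonyl compound. The reactant, `CN(C)C(=O)[C@:4]1(C)[CH2:5][O:9][C:1]1=O`, contains a four-membered ring of C1, C4, C5 and O9, in which C1 is bonded to C4 and O9, and C5 is bonded to C4 and O9. C1 is the lactone carbonyl carbon and carries a doubly bonded oxygen outside the ring. C4 has four carbon neighbours: C1, C5, the methyl carbon and the carbonyl carbon of the dimethylamide group. These four substituents are all different, and the drawing marks C4 as a stereocentre. C5 is a methylene carbon bearing two hydrogens, and O9 is the ring oxygen, with no substituent beyond its two ring bonds. The dimethylamide group is attached to C4 through its carbonyl carbon, and its nitrogen carries two methyl groups; this group is drawn unchanged on both sides of the reaction. Two bonds of the ring break, C4-C5 and O9-C1, and they lie opposite each other in the ring. The other two ring bonds remain: C4-C1 rises to a double bond, and C5-O9 rises to a double bond. The products are `C[C:4](=[C:1]=O)C(=O)N(C)C` and `[CH2:5]=[O:9]`, and neither contains a ring. In the ketene, C4 bears its methyl and dimethylamide groups and is no longer a stereocentre, while C1 now bears two double bonds, one to C4 and one to its oxygen. The second product is formaldehyde, in which C5 retains its two hydrogens. The geometries come from B3LYP-D3(BJ)/def2-SVP; the barriers, electronic energies in the gas phase, count from the reactant at its lowest located minimum. +4.9 kcal/mol: by so much this step's barrier moves from B3LYP-D3(BJ)/def2-SVP, 57.9 kcal/mol, to ωB97M-V/def2-TZVP, 62.8 kcal/mol. In its class, 161 steps computed alike, the same change comes to +5.4 kcal/mol in the median and to between +3.5 kcal/mol and +7.9 kcal/mol in eight of ten: this step lies inside that span. What to allow for on a next step of this class computed alike: 2.5 kcal/mol around the barrier at B3LYP-D3(BJ)/def2-SVP with the class's median added, as in eight of ten or more of these steps. For this step the sum is 63.3 kcal/mol and the barrier at ωB97M-V/def2-TZVP 62.8 kcal/mol: 0.5 kcal/mol apart, within the allowance.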